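`C([CH:8]=[O:1])[NH:5][NH2:6]>>[H]/[N:6]=[N:5]/C[CH2:8][OH:1]` Of the atoms in the aldehyde group and in the hydrazine unit, whose charge changes most toward the negative on the way to the transition state? As drawn, the reactant `C([CH:8]=[O:1])[NH:5][NH2:6]` is a hydrazine whose substituted nitrogen is tied through a methylene group to an aldehyde, and the product `[H]/[N:6]=[N:5]/C[CH2:8][OH:1]` is a diazene with a hydroxyethyl chain. C8-H5 and O1-H6 form; N5-H5 and N6-H6 break. The reacting atoms close a ring of six atoms at the transition state.

In e, and in the order reactant end of the path, transition state, product end, the named atoms bear these IAO charges, at B3LYP-D3(BJ)/def2-SVP: H5 0.22, 0.08, 0.11; N5 -0.30, -0.11, -0.10; N6 -0.46, -0.30, -0.28; H6 0.23, 0.26, 0.33; O1 -0.39, -0.52, -0.55; C8 0.25, 0.07, -0.04. C8 is the carbonyl carbon of the aldehyde, bonded to O1 and to the methylene group, and among the named atoms C8 has become more negative by 0.18 e on the way to the transition state, more than any other. N5 is the nitrogen of the hydrazine unit that is attached to the methylene group and holds H5 in the reactant, and on the way to the transition state N5 has become more positive by 0.19 e: the largest such shift among the named atoms.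

Once more in the order reactant end of the path, transition state, product end, the bonds that change have these Wiberg orders (IAO basis, at B3LYP-D3(BJ)/def2-SVP): C8-H5 0.00, 0.54, 0.93; O1-H6 0.01, 0.16, 0.81; N5-H5 0.91, 0.32, 0.00; N6-H6 0.92, 0.73, 0.06; N5-N6 1.03, 1.41, 1.96; C8-O1 1.92, 1.38, 1.00. H5 passes from the substituted nitrogen to the carbonyl carbon, H6 from the terminal nitrogen N6 to the carbonyl oxygen O1, and among the bonds that form or break the one furthest along at the transition state is N5-H5, which breaks, at 65% of its change in bond order; the one least far along is O1-H6, which forms, at 19%. The synchronicity at the transition state is 0.67: it is counted only over the bonds that form or break (C8-H5, O1-H6, N5-H5 and N6-H6), not over those that only change their order, and 1 would mean that all of them have gone through the same share of their change in bond order. The Wiberg orders of an atom's own changing bonds, summed at the reactant end of the path, then at the transition state, then at the product end: C8 (C8-H5 and C8-O1): 1.92, 1.92, 1.93, with less than 0.10 between the three; N5 (N5-H5 and N5-N6): 1.94, 1.73, 1.96, with its lowest value at the transition state. For this double transfer of hydrogen from the hydrazine unit to the aldehyde group the calculation gives a barrier of 62.7 kcal/mol in electronic energy above the minimum at the reactant end of the path at ωB97M-V/def2-TZVP//B3LYP-D3(BJ)/def2-SVP in the gas phase.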